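I start at the reactant end of the path, before any bond has started to change. Two molecules stand there, and the reaction as drawn is `C1C[N+:2]([O-:7])=[CH:4]C1.C/[CH:3]=[CH:1]/CO>>C[C@@H:3]1[C@H:4]2CCC[N:2]2[O:7][C@H:1]1CO`.

As drawn, from left to right, this step is a 1,3-dipolar cycloaddition of a nitrone to an alkene.

I take the cyclic molecule. It has five ring atoms, four carbons and N2. N2 carries a formal plus charge. It is double-bonded to C4 and single-bonded to O7. O7 carries a formal minus charge. Now the open-chain molecule. It has one carbon-carbon double bond, C3-C1. C3 bears a methyl group. C1 bears a hydroxymethyl group.

Next I read off the bonds. Two bonds form: C4-C3 and O7-C1. C4-N2 drops to a single bond. C3-C1 drops to a single bond. A new ring closes through C4, C3, C1, O7 and N2, five atoms in all. It shares C4-N2 with the old ring, so the drawn product is bicyclic. C3, C4 and C1 are stereocentres in that product. I note the shape of the transition state as well: the reacting atoms form a ring of five atoms, and it is exo, with methyl as the reference group.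

I need an energy scale now, and I commit to one: unless the sentence names something else, read every energy as electronic energy at B3LYP-D3(BJ)/def2-SVP in the gas phase and every barrier as measured from the complex of the two partners. For the bonds I commit to one scale too: charges are IAO charges and bond orders are Wiberg bond orders in the IAO basis.

I look at C4 and C3, then at O7 and C1. Once 26% of the stretch of the path in which the bonds change lies behind, the electronic energy at B3LYP-D3(BJ)/def2-SVP in the gas phase has come to 13.0 kcal/mol above the complex of the two partners; C4-C3 measures 2.37 Å (bond order 0.17), O7-C1 measures 2.35 Å (0.14).

Where does the transition state lie? The transition state lies at 50% of the stretch of the path in which the bonds change.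

How high is that saddle point? The calculation gives a 17.8 kcal/mol barrier in electronic energy above the complex of the two partners at B3LYP-D3(BJ)/def2-SVP in the gas phase. Beside it stands a 20.5 kcal/mol barrier in electronic energy above the complex of the two partners at ωB97M-V/def2-TZVP//B3LYP-D3(BJ)/def2-SVP in the gas phase.

Is this transition state early or late? Early or late is judged here by the bond orders: on average the two forming bonds have come 42% of their way at the transition state (early under 40%, late over 60%), which makes it central; the place on the way, in per cent of the stretch, is a second measure.

I write down the profile as well. The path has a single stage.

I return to C4-C3 and O7-C1. Once 97% of the stretch of the path in which the bonds change lies behind, the electronic energy at B3LYP-D3(BJ)/def2-SVP in the gas phase has come to 7.2 kcal/mol below the complex of the two partners; C4-C3 measures 1.62 Å (bond order 0.92), O7-C1 measures 1.61 Å (0.83).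

At 97% of that stretch the path is not yet at its end: the energy there lies 7.5 kcal/mol above the minimum at the product end of the path. The calculation closes the step with a reaction energy of -14.7 kcal/mol in electronic energy between the minima at the two ends of the path at B3LYP-D3(BJ)/def2-SVP in the gas phase.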